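`c1ccc([C:1]#[N+:7][S-:9])cc1.FC(F)(F)C[C:8]#[CH:5]>>FC(F)(F)C[c:8]1[c:1](-c2ccccc2)[n:7][s:9][cH:5]1`

`c1ccc([C:1]#[N+:7][S-:9])cc1.COC(=O)CC[C:8]#[CH:5]>>COC(=O)CC[c:8]1[c:1](-c2ccccc2)[n:7][s:9][cH:5]1`

As drawn, from left to right, either reaction is a 1,3-dipolar cycloaddition of a nitrile sulfide to an alkyne.

The trifluoromethyl member and the (methoxycarbonyl)methyl member share one partner, a nitrile sulfide carrying a phenyl group: the benzene ring sits on C1, a triple bond ties C1 to N7, and N7 is bonded to S9, with the plus charge drawn on N7 and the minus charge on S9. They also share the working end of the other partner, a terminal alkyne whose C5 carries a hydrogen and whose C8 carries a side chain. In both reactions two new bonds form, C1-C8 and S9-C5, and no bond is drawn as breaking. The triple bonds C1-N7 and C8-C5 both end up as bonds of the new ring. Each product is an isothiazole, a five-membered ring with sulfur and nitrogen side by side. On that ring, C1 keeps the phenyl group, C8 keeps the side chain and C5 keeps its hydrogen.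

The difference lies in one group on the side chain. In both alkynes a methylene carbon is attached to C8. In the trifluoromethyl member, that methylene carries a trifluoromethyl group, a carbon with three fluorines. In the (methoxycarbonyl)methyl member, it carries a (methoxycarbonyl)methyl group, a second methylene ending in a methyl ester. In each case the changed group sits two bonds away from C8, the atom taking on a new bond.

Both members' barriers are counted from the separated molecules; one set of geometries, from B3LYP-D3(BJ)/def2-SVP, serves both levels; no lower barrier is named where the two lie within 1.0 kcal/mol; every barrier below is an electronic energy in the gas phase.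

At B3LYP/def2-SVP one finds a barrier of 16.0 kcal/mol for the trifluoromethyl member and of 20.6 kcal/mol for the (methoxycarbonyl)methyl member: the trifluoromethyl member has the lower barrier, by 4.6 kcal/mol.

The barriers at B3LYP-D3(BJ)/def2-SVP are 7.5 kcal/mol for the trifluoromethyl member and 7.3 kcal/mol for the (methoxycarbonyl)methyl member: 0.2 kcal/mol apart, and so too close to call.

The change from B3LYP/def2-SVP to B3LYP-D3(BJ)/def2-SVP moves the trifluoromethyl member's barrier by -8.5 kcal/mol and the (methoxycarbonyl)methyl member's by -13.3 kcal/mol; the gap between the two, counted as the (methoxycarbonyl)methyl member's barrier less the trifluoromethyl member's, changes from +4.6 kcal/mol to -0.2 kcal/mol, by 4.8 kcal/mol.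

Over 383 counted pairs, made of 291 reactions of this class, a gap moves by 0.3 kcal/mol in the median where a barrier moves by 7.9 kcal/mol (sizes alone), and by 1.2 kcal/mol or less in eight pairs of ten; taken over the 148 pairs whose gap is called at B3LYP/def2-SVP: the same order at B3LYP-D3(BJ)/def2-SVP in 94, the other order in 15, too close to call in 39; the class's count takes in this pair too.

For a further pair of this class, what the gap is at B3LYP/def2-SVP serves as the estimate at B3LYP-D3(BJ)/def2-SVP, and eight of ten stay within 1.2 kcal/mol of that; the barriers themselves move at least twice as far: 7.9 kcal/mol in the median against 0.3 kcal/mol; these numbers leave aside how near either level comes to the truth.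

Worked on this pair: a move of 4.8 kcal/mol, beyond the allowance of 1.2 kcal/mol; the order of the two is called at B3LYP/def2-SVP and too close to call at B3LYP-D3(BJ)/def2-SVP.

How often such an estimate holds was counted on some computed cases of the class; for further cases it may hold less often.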